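I take the drawing as it stands: `c1cc(ccc1[C@@]1(C#CC)C[CH:2]1)Oc1c(cc(C(F)(F)F)cc1)Cl.C([CH:9]=[CH2:7])#N>>c1cc(ccc1Oc1ccc(C(F)(F)F)cc1Cl)[C@]1(C#CC)[C@H:2](C1)[CH2:7][CH:9]C#N`. The substrate holds a three-membered carbon ring. C2 belongs to that ring, with one hydrogen and the unpaired electron. Its ring neighbours are a methylene group and a quaternary carbon. That quaternary carbon carries a propynyl group and an aryl ring with an ether oxygen. The far aryl ring holds a chlorine and a trifluoromethyl group. In the acrylonitrile, C7 is the methylene end. C9 carries the cyano group.

In kind, the step is an attack of a carbon radical on an alkene with an acceptor group.

Now the bonds. C2-C7 forms, and it is the one new bond. C7-C9 drops to a single bond. In the product, C9 holds the unpaired electron beside the cyano group. I commit to that reading.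

Two questions stand open. How close are C2 and C7 at the saddle point? How far has C7-C9 stretched there? I look at that picture. It has a C2-C7 separation of 2.42 Å at the saddle point and a C7-C9 distance of 1.34 Å at the transition state. Beside it I set a C7-C9 distance of 1.33 Å at the reactant end. Then I set a C2-C7 distance of 1.52 Å at the end of the path and a C7-C9 distance of 1.49 Å at the product end of the path.

Now the height. Before any energy I fix the terms: the scale is gas-phase electronic energy, from the two partners' complex. The origin of both energies and geometries is OrbMol v2, which is a neural network potential. What is the barrier? The calculation returns a barrier of 1.4 kcal/mol. And where does the step finish? I write down a reaction energy of -40.5 kcal/mol, from one end of the path to the other. The barrier starts from one conformer and arrangement of the partners, and a lower one is not ruled out. The potential was built to copy ωB97M-V/def2-TZVPD.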